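`N#C[C:1]#[N+:4][O-:6].CO[C:8]1=[CH:3]CCC1=O`

The ring where the bonds change has five atoms: C1, N4 and O6 from one molecule, C8 and C3 from the other. Take the open-chain molecule to begin with, `N#C[C:1]#[N+:4][O-:6]`. Reading along it: a cyano group on C1, C1 triple-bonded to N4, then O6 on N4. N4 carries the formal plus charge and O6 the formal minus. C1 has two neighbours, the cyano carbon and N4.

The other molecule is `CO[C:8]1=[CH:3]CCC1=O`. Its carbocycle has five ring carbons: two alkene carbons, one ketone carbon and two methylenes. C8 carries a methoxy group and is bonded to the ketone carbon. C3 carries one hydrogen and is bonded to a ring methylene.

Now the change, all in the same step: C1-C3 forms, O6-C8 forms, C3-C8 drops to a single bond, and C1-N4 drops to a double bond. The formal charges on N4 and O6 are gone in the drawn product.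

That product is `CO[C@@:8]12C(=O)CC[C@@H:3]1[C:1](C#N)=[N:4][O:6]2`, a bicycle of two five-membered rings sharing one edge. The shared edge runs from C3 to C8. Going round the new ring: C1, N4, O6, C8, C3. The cyano group stays on C1, which is now a ring carbon double-bonded to N4. The methoxy group stays on C8, whose four neighbours are now the methoxy oxygen, O6, the ketone carbon and C3, so C8 bears two oxygens. C3 keeps its hydrogen and is bonded to C1, C8 and the ring methylene. The ketone stays as it was, bonded to C8. C3 and C8 are both drawn as stereocentres.

This reaction's class has a card, which rests on 31 reactions of our own computing; each is, as drawn, a 1,3-dipolar cycloaddition of a nitrile oxide to an alkene, and has a path that joins its two ends; all of them pair a nitrile oxide with a cyclic enone, and have 13 to 17 non-hydrogen atoms in all. The level is ωB97M-V/def2-TZVP//B3LYP-D3(BJ)/def2-SVP in the gas phase, the energies are electronic, and a barrier counts from the separated molecules. On the card the middle eight tenths of the barriers run from 7.8 kcal/mol to 14.8 kcal/mol, around a median of 11.9 kcal/mol. As an estimate for a member left out, the median of the others has a mean absolute error of 2.2 kcal/mol; for 58% of the members it lies within two kcal/mol. The card's estimate for this reaction, made without it, comes to 11.9 kcal/mol. The barrier from the calculation itself is 11.1 kcal/mol. This barrier lies inside the span in which eight of ten of the card's barriers lie. At 0.8 kcal/mol too high, the estimate's miss is smaller than the card's mean error of 2.2 kcal/mol. At the saddle point, for C1-C3 the card's middle eight tenths run from 2.10 Å to 2.29 Å, the card's estimate is 2.20 Å, the calculated length 2.23 Å; for O6-C8 the card's middle eight tenths run from 2.11 Å to 2.58 Å, the card's estimate is 2.36 Å, the calculated length 2.66 Å. As judged by how far its bonds have changed, the saddle point is early.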